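In `COc1ccc([CH:9]=[N+:7]=[N-:8])cc1.c1coc([C:6]#[CH:5])n1>>COc1ccc([C@@H:9]2[N:7]=[N:8][C:6](c3ncco3)=[CH:5]2)cc1`, the diazo carbon C9 bears a para-methoxyphenyl group and a hydrogen, the alkyne carbon C6 bears an oxazole ring, and the terminal alkyne carbon C5 bears a hydrogen. As drawn, from left to right, this step is a 1,3-dipolar cycloaddition of a diazo compound to an alkyne. Two bonds form, C9-C5 and N8-C6, and they close a ring of five atoms: C9, N7, N8, C6 and C5. C9-N7 drops to a single bond. C5-C6, drawn triple in the alkyne, is drawn double in the product.

The forecaster reasoned that the para-methoxyphenyl group should make the diazo carbon more nucleophilic. It thought that the oxazole ring should lower the empty orbital of the alkyne. The forecaster expected the bending of the linear diazo unit and the linear alkyne to work against these two effects. The forecaster judged that two sigma bonds in place of two pi bonds should make the step exothermic. It thought that conjugation of the oxazole ring with the new carbon-carbon double bond should add to this.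

For the numbers that follow, energies are given in electronic energy at ωB97M-V/def2-TZVP//B3LYP-D3(BJ)/def2-SVP in the gas phase and a barrier is counted from the separated molecules, unless something else is named. The calculation gives a 13.0 kcal/mol barrier above the separated molecules, in electronic energy at ωB97M-V/def2-TZVP//B3LYP-D3(BJ)/def2-SVP in the gas phase. The blind forecast of 13.0 kcal/mol for the barrier in electronic energy above the separated molecules at ωB97M-V/def2-TZVP//B3LYP-D3(BJ)/def2-SVP in the gas phase came out exactly right, which counts as a hit.

The same saddle point can be quoted in other kinds of energy. Zero-point energy comes next, and the step shows a 13.7 kcal/mol barrier above the separated molecules, in electronic energy with zero-point energy at ωB97M-V/def2-TZVP//B3LYP-D3(BJ)/def2-SVP in the gas phase. The enthalpy of activation is the heat content of the transition state minus that of the reactants, with the zero-point and thermal energy of the molecules included. Here the step has a 13.5 kcal/mol barrier above the separated molecules, in enthalpy at ωB97M-V/def2-TZVP//B3LYP-D3(BJ)/def2-SVP in the gas phase. The harmonic treatment of free energy yields a 25.2 kcal/mol barrier above the separated molecules, in free energy (harmonic, 1 atm) at ωB97M-V/def2-TZVP//B3LYP-D3(BJ)/def2-SVP in the gas phase. Treating the low modes after Grimme yields a 27.0 kcal/mol barrier above the separated molecules, in free energy (low modes after Grimme, 1 atm) at ωB97M-V/def2-TZVP//B3LYP-D3(BJ)/def2-SVP in the gas phase. The standard state is the remaining choice, and the harmonic value becomes a 23.3 kcal/mol barrier above the separated molecules, in free energy (harmonic, 1 M) at ωB97M-V/def2-TZVP//B3LYP-D3(BJ)/def2-SVP in the gas phase. With the low modes after Grimme, the step has a 25.1 kcal/mol barrier above the separated molecules, in free energy (low modes after Grimme, 1 M) at ωB97M-V/def2-TZVP//B3LYP-D3(BJ)/def2-SVP in the gas phase.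

All these barriers count from the separated molecules, and the count can also start from the two partners once they have met. Electronic energy then gives a 19.7 kcal/mol barrier above the complex of the two partners, in electronic energy at ωB97M-V/def2-TZVP//B3LYP-D3(BJ)/def2-SVP in the gas phase. Free energy with the low modes after Grimme gives a 20.4 kcal/mol barrier above the complex of the two partners, in free energy (low modes after Grimme, 1 M) at ωB97M-V/def2-TZVP//B3LYP-D3(BJ)/def2-SVP in the gas phase. Now the distance between the two zeros. Counted from the complex of the two partners the barrier in electronic energy at B3LYP-D3(BJ)/def2-SVP in the gas phase is 8.7 kcal/mol higher than counted from the separated molecules. Keep basis-set superposition in mind: with a double-zeta basis, partners that sit close use each other's basis functions, so the complex and the saddle point both come out a few kcal/mol too low relative to the separated molecules.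

The step leads to the ring as drawn. The path ends with a reaction energy of -43.2 kcal/mol between the minima at the two ends of the path, in electronic energy at B3LYP-D3(BJ)/def2-SVP in the gas phase. The calculation also has a reaction energy of -49.8 kcal/mol between the minima at the two ends of the path, in electronic energy at ωB97M-V/def2-TZVP//B3LYP-D3(BJ)/def2-SVP in the gas phase. The two sides show a reaction energy of -56.6 kcal/mol between the separate, relaxed molecules of the two sides, in electronic energy at ωB97M-V/def2-TZVP//B3LYP-D3(BJ)/def2-SVP in the gas phase. The blind forecast of -36.0 kcal/mol for the reaction energy in electronic energy between the separate, relaxed molecules of the two sides at ωB97M-V/def2-TZVP//B3LYP-D3(BJ)/def2-SVP in the gas phase came out 20.6 kcal/mol too high.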